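Let us begin with what the forecaster could see, and what it could not. It had the structures, the list of bonds that change, the level and the medium. It had no energy, no length and no bond order from the calculation. So we put the same drawing on our board: `Fc1c(F)c(F)c([C:1]([C:7]2=[C:8]([CH3:5])CCC2)=[O:2])c(F)c1F>>Fc1c(F)c(F)c(/[C:1](=[C:7]2\CCC[C:8]2=[CH2:5])[OH:2])c(F)c1F`.

Let us read it slowly. The reactant holds a five-membered carbocycle with one double bond in the ring. That double bond is C8-C7. C7 carries the carbonyl carbon C1, which bears O2 and a pentafluorophenyl ring. C8 carries the methyl carbon C5, and H5 is one of its hydrogens. Across the arrow, H5-C5 breaks and H5-O2 forms. C5-C8 and C7-C1 each rise to a double bond, while C8-C7 and C1-O2 each drop to a single bond.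

The step drawn here, read from left to right, is a [1,5] sigmatropic shift of hydrogen from a methyl group, cis to the carbonyl group, to the oxygen of an enone or enal, giving a dienol.

Now for the forecaster's thinking. The forecaster reasoned that H5 would have a long distance to bridge. The forecaster mistakenly argued that the breaking bond would be a strong unactivated methyl carbon-hydrogen bond, when it is in fact allylic. The forecaster concluded that the barrier would be high. The forecaster also judged that the enol would be less stable than the ketone. A carbonyl would be traded for an enol, and the ring double bond would give way to an exocyclic methylene. The step should then be endergonic, and the transition state should sit late along the path. At that point the carbon-hydrogen bond should be well stretched, and the oxygen-hydrogen bond should be fairly short.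

We leave the forecast there and go to the calculation. Here the level is ωB97M-V/def2-TZVP//B3LYP-D3(BJ)/def2-SVP in the gas phase, energies are told in free energy (low modes after Grimme, 1 atm) and a barrier is measured from the minimum at the reactant end of the path, save where something else is named.

How high is the climb, then? In the calculation, one set of structures, the saddle point and the minima on both sides as optimised at B3LYP-D3(BJ)/def2-SVP, gives a barrier in free energy (low modes after Grimme, 1 atm) above the minimum at the reactant end of the path in the gas phase of 26.3 kcal/mol at B3LYP-D3(BJ)/def2-SVP, 27.8 kcal/mol at B3LYP-D3(BJ)/def2-TZVP, 29.0 kcal/mol at M06-2X/6-311+G(d,p), 28.6 kcal/mol at M06-2X/def2-TZVP and 29.5 kcal/mol at ωB97M-V/def2-TZVP. The blind forecast of 37.0 kcal/mol for the barrier in free energy (low modes after Grimme, 1 atm) above the minimum at the reactant end of the path at ωB97M-V/def2-TZVP//B3LYP-D3(BJ)/def2-SVP in the gas phase turned out 7.5 kcal/mol too high. The calculation also has a reaction energy that comes to 12.9 kcal/mol in free energy (low modes after Grimme, 1 atm) between the minima at the two ends of the path at ωB97M-V/def2-TZVP//B3LYP-D3(BJ)/def2-SVP in the gas phase.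

What does a surrounding continuum do to the climb? For the polar medium, the barrier, counted from the reactant at its lowest located minimum, moves by 0.8 kcal/mol on the way from the gas phase into the SMD (solvation model based on density) continuum model of acetonitrile, at B3LYP-D3(BJ)/def2-SVP, in electronic energy: the two values count as about the same. For the nonpolar one, the barrier, counted from the reactant at its lowest located minimum, moves by 0.5 kcal/mol on the way from the gas phase into the SMD (solvation model based on density) continuum model of toluene, at B3LYP-D3(BJ)/def2-SVP, in electronic energy: the two values count as about the same.

Let us go to the geometry and follow the hydrogen itself. On the carbon side the calculation has H5-C5 at 1.11 Å at the reactant end of the path, and the optimised saddle point has H5-C5 at 1.40 Å at the transition state. The forecast of 1.40 Å for H5-C5 turned out exactly right, which counts as a hit. The oxygen side of that same structure has H5-O2 at 1.25 Å. The forecast of 1.22 Å for H5-O2 turned out 0.03 Å too short, which counts as a hit. The path closes with H5-O2 at 0.97 Å at the product end of the path.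

Lengths are one view of the saddle point, and the electrons give us another. By bond order is meant the Wiberg bond order in the IAO basis, by charge the IAO charge, at B3LYP-D3(BJ)/def2-SVP. Around the migrating hydrogen we find H5-O2 with a bond order of 0.42 at the transition state and H5-C5 with a bond order of 0.43. Along the chain stand C5-C8 with a bond order of 1.38 and C7-C1 with a bond order of 1.36. Beside them we write C8-C7 with a bond order of 1.34 and C1-O2 with a bond order of 1.38. The migrating hydrogen itself goes from H5 with a charge of 0.15 e at the reactant end of the path to H5 with a charge of 0.27 e at the transition state. Its destination goes from O2 with a charge of -0.39 e at the reactant end of the path to O2 with a charge of -0.43 e at the transition state.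

How far has each bond come on the way across? H5-O2 has made 51% of its change in bond order, and H5-C5 has made 56% of its change in bond order. At the transition state, H5-C5 and H5-O2 are about equally far along. On average the two forming and breaking bonds stand at 53% of their change in bond order at the transition state. The blind forecast that the transition state would be late does not hold: the transition state is central.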